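How much does the barrier of this step depend on the kind of calculation, and what should I allow for on a next step like it?

Start with the drawing, `[H]/[N:5]=[CH:4]/[CH:7](O)[CH:8](NN)[OH:3]>>NN[CH:8]=[O:3].O/[CH:7]=[CH:4]\[NH2:5]`: C7 bears a hydroxyl group, and C8 next to it bears a hydrazino group. A hydrogen-nitrogen bond forms, a carbon-carbon bond breaks, a hydrogen-oxygen bond breaks, a carbon-carbon single bond becomes a double bond, a carbon-oxygen single bond becomes a double bond and a carbon-nitrogen double bond becomes a single bond: this step and the other members of its class, steps that start from one molecule, taken from a public data set and computed anew, share this pattern of bonds. In the steps of one class the same bonds change and the same ones share an atom; the members have at most 10 non-hydrogen atoms.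

The reactant is an open chain of three carbons, C4, C7 and C8. At one end, C4 carries a hydrogen and is double-bonded to the imine nitrogen N5, which bears a hydrogen of its own. At the other end, C8 carries a hydrogen and the oxygen O3, and O3 bears H3. At the saddle point the reacting atoms form a ring of six atoms: H3, O3, C8, C7, C4 and N5. O3-H3 breaks and N5-H3 forms, giving N5 a second hydrogen. C8-C7 breaks, and the chain comes apart into two molecules. C8-O3 rises to a double bond, which makes C8 a carbonyl carbon bearing the hydrazino group. C7-C4 rises to a double bond and N5-C4 drops to a single bond, which gives an alkene with the hydroxyl group on C7 and an amino group on C4.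

On geometries from B3LYP-D3(BJ)/def2-SVP throughout: electronic energies in the gas phase, with barriers from the minimum at the reactant end of the path. +6.9 kcal/mol: by so much this step's barrier moves from B3LYP-D3(BJ)/def2-SVP, 23.7 kcal/mol, to ωB97M-V/def2-TZVP, 30.6 kcal/mol. Among the 31 steps of its class computed alike the median move is +5.1 kcal/mol; between +3.4 kcal/mol and +7.3 kcal/mol lie eight of ten: this step lies inside that span. To estimate the barrier at ωB97M-V/def2-TZVP of a next step computed alike, take its barrier at B3LYP-D3(BJ)/def2-SVP, add the median of the class and keep 2.2 kcal/mol as allowance; eight of ten or more of the counted steps lay inside. With nothing added this step's barrier at B3LYP-D3(BJ)/def2-SVP lies 6.9 kcal/mol from the one at ωB97M-V/def2-TZVP; the class's median brings it to 28.8 kcal/mol, which is 1.8 kcal/mol off: within the allowance. The 31 steps counted include this step.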